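`C[C:1](N)([CH:7]=O)[NH:8][CH:2]=O`

Let us put the bonds on the board. C1-C7 breaks, N8-C2 breaks, and C7-C2 forms; along with that, C1-N8 rises to a double bond. The starting molecule is `C[C:1](N)([CH:7]=O)[NH:8][CH:2]=O`. Its central carbon C1 carries a methyl group, an amino group, the aldehyde carbon C7 and the nitrogen N8, and N8 in turn holds the formyl carbon C2. What comes out is a pair of molecules: `[H]/[N:8]=[C:1](\C)N`, which keeps C1 and N8, and `O=[CH:2][CH:7]=O`, in which the two aldehyde carbons are joined to each other.

We trace the reacting atoms round: C1 to C7, C7 to C2, C2 to N8, N8 back to C1. At the saddle point these four atoms form a ring of four.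

The saddle point and the minima on both sides of it were optimised at B3LYP-D3(BJ)/def2-SVP, and each of the other levels is a single point on those geometries. So we have questions for the board. How high is the climb for this exchange of bonds? How much does the number move when the level changes? And where does the reaction energy come out at each level?

Here is our convention: what follows is electronic energy at B3LYP-D3(BJ)/def2-SVP in the gas phase wherever nothing else is named, with each barrier counted from the minimum at the reactant end of the path.

For the climb, the calculation gives that the barrier in electronic energy above the minimum at the reactant end of the path in the gas phase, always with the saddle point and the minima on both sides as optimised at B3LYP-D3(BJ)/def2-SVP, comes to 62.3 kcal/mol at B3LYP-D3(BJ)/def2-SVP, 62.7 kcal/mol at B3LYP/def2-SVP, 66.3 kcal/mol at M06-2X/def2-TZVP and 66.4 kcal/mol at ωB97M-V/def2-TZVP.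

Now the two ends of the path. With the geometry's own level the calculation gives a reaction energy of 16.3 kcal/mol in electronic energy between the minima at the two ends of the path at B3LYP-D3(BJ)/def2-SVP in the gas phase. Next to it we write a reaction energy of 14.6 kcal/mol in electronic energy between the minima at the two ends of the path at B3LYP/def2-SVP//B3LYP-D3(BJ)/def2-SVP in the gas phase. Then comes a reaction energy of 19.4 kcal/mol in electronic energy between the minima at the two ends of the path at M06-2X/def2-TZVP//B3LYP-D3(BJ)/def2-SVP in the gas phase. The fourth entry is a reaction energy of 18.6 kcal/mol in electronic energy between the minima at the two ends of the path at ωB97M-V/def2-TZVP//B3LYP-D3(BJ)/def2-SVP in the gas phase.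

That leaves the shifts of the barrier, in the same order of levels. According to the calculation, going from B3LYP-D3(BJ)/def2-SVP to B3LYP/def2-SVP//B3LYP-D3(BJ)/def2-SVP, in electronic energy in the gas phase, moves the barrier, counted from the minimum at the reactant end of the path, by 0.4 kcal/mol, which counts as about the same. Moving along the board, going from B3LYP-D3(BJ)/def2-SVP to M06-2X/def2-TZVP//B3LYP-D3(BJ)/def2-SVP, in electronic energy in the gas phase, raises the barrier, counted from the minimum at the reactant end of the path, by 4.0 kcal/mol. And for the remaining level, going from B3LYP-D3(BJ)/def2-SVP to ωB97M-V/def2-TZVP//B3LYP-D3(BJ)/def2-SVP, in electronic energy in the gas phase, raises the barrier, counted from the minimum at the reactant end of the path, by 4.0 kcal/mol.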